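`COc1ccc([C:6]2=[CH:5][C@H:7](C)[C:8](=[O:4])[CH2:3]2)cc1`

A para-methoxyphenyl group sits on the alkene carbon C6 and a methyl group sits on C7, right beside the carbonyl carbon C8, in the reaction `COc1ccc([C:6]2=[CH:5][C@H:7](C)[C:8](=[O:4])[CH2:3]2)cc1>>COc1ccc([C:6](/[CH:5]=[CH:7]/C)=[CH2:3])cc1.[C-:8]#[O+:4]`. The step drawn here, read from left to right, is a cheletropic loss of carbon monoxide from a cyclic ketone to a diene.

The reactant `COc1ccc([C:6]2=[CH:5][C@H:7](C)[C:8](=[O:4])[CH2:3]2)cc1` is a cyclic ketone with a five-membered ring. Going round that ring from the carbonyl carbon C8, which carries O4, one meets C7, then C5, then C6, then C3, and C3 is bonded back to C8. C7 is a stereocentre: it bears the methyl group and one hydrogen, and the drawing fixes its configuration. C5 bears one hydrogen and is joined to C6 by the one carbon-carbon double bond of the ring. C6 bears the aryl group and no hydrogen. C3 is a methylene group with no substituent, and it links C6 to C8. C8 itself bears nothing beyond O4 and its two ring neighbours.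

Two bonds break, C7-C8 and C3-C8, and both of them end at the carbonyl carbon. No new bond forms between atoms that were apart, and no hydrogen changes its carbon. C8 and O4 end up as carbon monoxide, `[C-:8]#[O+:4]`, in which C8-O4 rises to a triple bond. The remaining four carbons of the ring become the open chain of the diene `[CH2:3]=[C:6](/[CH:5]=[CH:7]/C)c1ccc(OC)cc1`. In it, C6-C3 rises to a double bond and gives a terminal methylene group, C7-C5 rises to a double bond drawn trans, and C5-C6 drops to a single bond. The drawn product has no stereocentre.

In this class one molecule passes through the saddle point; level, geometries and harmonic frequencies: B3LYP-D3(BJ)/def2-SVP, gas phase; both barriers count from the reactant at its lowest located minimum. Zero-point energy is what a molecule's vibrations keep at absolute zero; a barrier takes in its change from starting point to saddle point. A correction of -2.7 kcal/mol leads from 53.0 kcal/mol in electronic energy to 50.3 kcal/mol with zero-point energy. Four in five of 383 counted reactions of the class show a correction from -2.8 kcal/mol to -2.3 kcal/mol, median -2.5 kcal/mol. For a further reaction of the class: its electronic barrier less 2.5 kcal/mol, margin 0.3 kcal/mol: enough in at least four of five counted reactions. Here: 53.0 kcal/mol less 2.5 kcal/mol leaves 50.5 kcal/mol, against 50.3 kcal/mol computed: 0.2 kcal/mol apart, inside the margin.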